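Bonds to make and break, by atom label, in `C/[C:1](O)=[C:7](\N)C[CH:3]=[O:5]>>C[C@@:1]1(O)[O:5][C@@H:3]2C[C@@:7]21N`. The steps classed with this one are steps that start from one molecule, taken from a public data set and computed anew; they share one pattern of bonds with it: a carbon-carbon bond forms, a carbon-oxygen bond forms, a carbon-carbon double bond becomes a single bond and a carbon-oxygen double bond becomes a single bond. For the class it counts which bonds change and which of them share an atom, nothing else in the molecule; no member has more than 9 non-hydrogen atoms.

C7-C3 and C1-O5 are the new bonds. C1-C7 drops to a single bond, and C3-O5 drops to a single bond. Two bonds form, and no bond breaks as drawn. The reactant is an open chain. C1 and C7 are the two alkene carbons: C1 carries a methyl group and a hydroxyl group, and C7 carries an amino group and a methylene group. As drawn, the methyl and amino groups lie on the same side of the C1-C7 double bond. The methylene links C7 to C3, the aldehyde carbon, which carries one hydrogen and is double-bonded to O5. The product is bicyclic: a four-membered ring of C1, O5, C3 and C7 shares the C7-C3 bond with a three-membered ring of C7, C3 and the methylene carbon. C1 now holds the methyl and hydroxyl groups along with O5 and C7, while C7 holds the amino group, the methylene, C1 and C3. O5 is now a ring oxygen between C1 and C3.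

Gas phase, electronic energies, barriers from the minimum at the reactant end of the path; the geometries come from B3LYP-D3(BJ)/def2-SVP. From B3LYP/def2-SVP to B3LYP-D3(BJ)/def2-SVP this step's barrier goes from 63.4 kcal/mol to 63.0 kcal/mol: by -0.4 kcal/mol. The 118 steps of its class computed alike show -0.4 kcal/mol in the median for that change, eight of ten between -0.9 kcal/mol and +0.4 kcal/mol: this step lies inside that span. The class's median move is small, -0.4 kcal/mol, so it is the allowance that counts; take the barrier at B3LYP/def2-SVP of a next step computed alike and add the median of its class; the barrier at B3LYP-D3(BJ)/def2-SVP should lie within 0.8 kcal/mol of that: in the class itself that held for eight of ten or more of the steps. With nothing added this step's barriers at B3LYP/def2-SVP and at B3LYP-D3(BJ)/def2-SVP lie 0.4 kcal/mol apart; once the median is added the distance is 0.0 kcal/mol (the sum: 63.0 kcal/mol): within the allowance. The 118 steps counted include this step.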